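`c1ccc([N+:7](=[CH2:3])[O-:5])cc1.OC[C:8]#[CH:4]>>OC[C:8]1=[CH:4][O:5][N:7](c2ccccc2)[CH2:3]1`

`c1ccc([N+:7](=[CH2:3])[O-:5])cc1.Br[C:8]#[CH:4]>>Br[C:8]1=[CH:4][O:5][N:7](c2ccccc2)[CH2:3]1`

As drawn, from left to right, either reaction is a 1,3-dipolar cycloaddition of a nitrone to an alkyne.

What stays the same in both reactions is the nitrone: N7 carries a phenyl ring and a formal positive charge, O5 is bonded to N7 and carries a formal negative charge, and C3 is an unsubstituted methylene end, doubly bonded to N7. The terminal alkyne carbon, C4, is likewise common to both: it bears one hydrogen and is triply bonded to C8. In the hydroxymethyl member and the bromo member alike, two bonds form: C3-C8 forms, joining the methylene end of the nitrone to the substituted alkyne carbon, and O5-C4 forms, joining the nitrone oxygen to the terminal alkyne carbon. C3-N7 drops to a single bond. C8-C4, triple in the alkyne, is double in the product. The one group that is changed sits on C8: a hydroxymethyl group, bonded through its carbon, in the hydroxymethyl member, and a bromine atom in the bromo member. It stands directly on an atom that gains a bond, and C4 is the neighbour of that atom. The products are neutral rings of five atoms, C3, N7, O5, C4 and C8 in that sequence, with the phenyl group on N7. They differ at C8, which bears the hydroxymethyl group in one product and the bromine atom in the other.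

Electronic energy and the gas phase apply to every barrier here; no structure is optimised anew for either level: the geometries are those of B3LYP-D3(BJ)/def2-SVP; two barriers that lie 1.0 kcal/mol or less apart count as too close to call; the zero of both barriers is the separated molecules.

At B3LYP-D3(BJ)/def2-SVP the barrier is 3.1 kcal/mol for the hydroxymethyl member and 4.7 kcal/mol for the bromo member, a gap of 1.6 kcal/mol with the hydroxymethyl member as the lower.

The hydroxymethyl member's barrier stands at 8.3 kcal/mol and the bromo member's at 8.3 kcal/mol at B3LYP-D3(BJ)/def2-TZVP: the two are the same to the tenth, too close to call.

With the change of level the hydroxymethyl member's barrier moves by +5.2 kcal/mol and the bromo member's by +3.6 kcal/mol; the gap between the two, counted as the bromo member's barrier less the hydroxymethyl member's, changes from +1.6 kcal/mol to 0.0 kcal/mol, by 1.6 kcal/mol.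

Taking the counted pairs of the class together, 334 pairs of 339 reactions, the median size of a barrier's move is 4.8 kcal/mol, that of a gap's move 0.4 kcal/mol; 0.9 kcal/mol or less is the move of eight gaps in ten; of the 224 pairs whose gap is called at B3LYP-D3(BJ)/def2-SVP, the order at B3LYP-D3(BJ)/def2-TZVP is the same in 201, the reverse in none and too close to call in 23; this pair is one of those counted.

Where a further pair of the class comes in, carry the gap over from B3LYP-D3(BJ)/def2-SVP to B3LYP-D3(BJ)/def2-TZVP unchanged and allow 0.9 kcal/mol, which covers eight cases of ten; a barrier by itself moves by 4.8 kcal/mol in the median, at least twice as far as a gap (0.4 kcal/mol); the 0.9 kcal/mol comes from the spread of the gaps' moves and says nothing of the error of either level.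

Here the gap moves by 1.6 kcal/mol, which is beyond the allowance of 0.9 kcal/mol; the pair's order, called at B3LYP-D3(BJ)/def2-SVP, comes too close to call at B3LYP-D3(BJ)/def2-TZVP.

How often such an estimate holds was counted on some computed cases of the class; for further cases it may hold less often.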